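Notes to self on this azide step. The forecaster saw only the structures, the bonds that change, the level, the medium and what was asked. It saw no energy, no distance, no charge and no orbital from the calculation, so everything it offered came from reading the drawing.

The drawn step is `COC(=O)[N:3]=[N+:2]=[N-:7].COC(=O)C[C:1](C)=[CH2:9]>>COC(=O)C[C@:1]1(C)[N:3](C(=O)OC)[N:2]=[N:7][CH2:9]1`.

As drawn, from left to right, this step is a 1,3-dipolar cycloaddition of an azide to an alkene.

Partner A is `COC(=O)[N:3]=[N+:2]=[N-:7]`, which bears N2, N3 and N7, and partner B is `[CH2:9]=[C:1](C)CC(=O)OC`, which bears C1 and C9.

Reading the drawing first. N3 carries a methoxycarbonyl group, N7 is the terminal nitrogen, and N2 stands between them. The drawing puts a formal plus on N2 and a formal minus on N7. C1 carries a methyl group and a methylene that leads on to a methyl ester, while C9 is the bare methylene end of the double bond. N3-C1 and N7-C9 form, so a five-membered ring closes through N3, N2, N7, C9 and C1. C1-C9 drops to a single bond. N3-N2 drops to a single bond as well. N2-N7 is drawn double on both sides.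

Now the forecaster's line of thought. The forecaster reasoned that the ester group on the azide would pull electron density out of the dipole. It expected the filled orbital of the alkene to give into the empty orbital of the azide. The forecaster reasoned that C9 would be the more exposed and more electron-rich end of the double bond. It thought positive character would be best stabilized on C1 if the process became polarized. It expected N7-C9 to be the shorter forming bond at the transition state. N3-C1 should stay the longer one. The forecaster pictured the transition state as asynchronous and expected it to sit midway along the path.

For the height of the barrier, the forecaster thought the group on the azide should help by lowering its empty orbital. It reasoned that the alkyl substitution on the alkene should help too by raising its filled orbital. The quaternary carbon was thought to add a cost in the forming ring. The forecaster guessed a figure for the barrier from these three items, counted from the complex of the two partners.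

Now to the calculation, starting with the saddle point itself. The optimised structure carries a single imaginary frequency of 316i cm-1, and the path has a single stage. N3-C1 makes up 29% of the stretching of the two forming bonds in the imaginary mode, and N7-C9 makes up 71% of the stretching of the two forming bonds in the imaginary mode.

Geometry next: the saddle point has N3-C1 measuring 2.24 Å at the transition state. The forecast of 2.35 Å for N3-C1 proved 0.11 Å too long, which counts as a hit. The second forming bond comes out with N7-C9 measuring 2.08 Å. The forecast of 2.05 Å for N7-C9 proved 0.03 Å too short, which counts as a hit. For scale, the finished ring has N3-C1 measuring 1.48 Å at the product end of the path and N7-C9 measuring 1.47 Å.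

Turning to the frontier orbitals, partner B has the HOMO of partner B at -6.9 eV at B3LYP-D3(BJ)/def2-SVP and partner A has the LUMO of partner A at -1.5 eV at B3LYP-D3(BJ)/def2-SVP. The gap from the HOMO of partner B to the LUMO of partner A at B3LYP-D3(BJ)/def2-SVP, 5.4 eV, is smaller than the gap from the HOMO of partner A to the LUMO of partner B at B3LYP-D3(BJ)/def2-SVP, 8.0 eV.

For electrons and bonds at the saddle point, the charges are IAO charges and the bond orders are of Wiberg's kind, in the IAO basis, at B3LYP-D3(BJ)/def2-SVP. Partner B has given up 0.16 e of charge at the transition state, and partner A has taken up 0.16 e of charge at the transition state. The forming bonds show N3-C1 with a bond order of 0.26 at the transition state and N7-C9 with a bond order of 0.41. The bonds of the two partners show N3-N2 with a bond order of 1.34, N2-N7 with a bond order of 2.11 and C1-C9 with a bond order of 1.50. N3-C1 has covered 28% of the way to its product bond order, and N7-C9 has covered 41% of the way to its product bond order. The two forming bonds have made 34% of their change in bond order on average. The blind forecast that the transition state would be central does not hold: the transition state is early.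

Energies come at the end of these notes: energies are given in electronic energy at ωB97M-V/def2-TZVP//B3LYP-D3(BJ)/def2-SVP in the gas phase and a barrier is counted from the complex of the two partners, unless something else is named. The step as a whole comes with a reaction energy of -24.7 kcal/mol in electronic energy between the minima at the two ends of the path at ωB97M-V/def2-TZVP//B3LYP-D3(BJ)/def2-SVP in the gas phase. The climb to the saddle point comes out as a 26.2 kcal/mol barrier in electronic energy above the complex of the two partners at ωB97M-V/def2-TZVP//B3LYP-D3(BJ)/def2-SVP in the gas phase. The blind forecast of 21.0 kcal/mol for the barrier in electronic energy above the complex of the two partners at ωB97M-V/def2-TZVP//B3LYP-D3(BJ)/def2-SVP in the gas phase proved 5.2 kcal/mol too low.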